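Let me look at the drawing: `Fc1cccc(-c2ccc([C:7]3=[CH:3][C:10](=[O:6])[C:9](=[O:8])[O:5]3)cc2)c1>>Fc1cccc(-c2ccc([C:7]([CH:3]=[C:10]=[O:6])=[O:5])cc2)c1.[C-:9]#[O+:8]`. As drawn, from left to right, this step is a loss of carbon monoxide from a furan-2,3-dione to an alpha-oxoketene. To the forecaster, the first thing in view was C9 between C10 and O5.

I read the structures before anything else. The ring has five atoms: C7, C3, C10, C9 and O5. C9 carries O8 and C10 carries O6. An aryl group is bonded to C7, and that aryl group bears a second ring with the fluorine. On the right I see an open chain and a separate carbon monoxide made of C9 and O8. Two bonds break, O5-C9 and C9-C10. O5 stays on C7, and O5-C7 rises to a double bond. C3-C7 drops to a single bond. C10-C3 rises to a double bond, and C9-O8 rises to a triple bond. C10 keeps O6 and becomes the middle of the ketene. That settles the bookkeeping. Now the questions: how high, how long, and what the saddle point looks like.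

The forecaster reasoned that C9-C10 should be the weakest bond in the ring. It argued that both carbons would carry partial positive charge, with little pi stabilisation across that bond. The forecaster expected C9-C10 to be the more stretched bond at the transition state. It expected O5-C9 to be stretched but still partly bonded. The forecaster thought that O5-C9 should keep some ester-like character. It reasoned that the carbonyl developing at C7 would push density toward O5 only late. The forecaster judged that the ketene geometry would be only partly developed at that point, so the transition state should be central. The forecaster reasoned that the aryl group on C7 should stabilise the incipient ketone as the ring opens. It thought this would lower the barrier, and that the step should be thermally accessible. I keep those expectations in mind and go to the calculation.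

Height goes first. Energies are given in electronic energy at B3LYP-D3(BJ)/def2-TZVP//B3LYP-D3(BJ)/def2-SVP in the gas phase, unless something else is named, and a barrier is counted from the reactant at its lowest located minimum. For this step the calculation gives a barrier of 25.5 kcal/mol in electronic energy above the reactant at its lowest located minimum at B3LYP-D3(BJ)/def2-TZVP//B3LYP-D3(BJ)/def2-SVP in the gas phase. The blind forecast of 32.0 kcal/mol for the barrier in electronic energy above the reactant at its lowest located minimum at B3LYP-D3(BJ)/def2-TZVP//B3LYP-D3(BJ)/def2-SVP in the gas phase was 6.5 kcal/mol too high. The other end of the step comes next. Across the whole step I get a reaction energy of 16.2 kcal/mol in electronic energy between the separate, relaxed molecules of the two sides at B3LYP-D3(BJ)/def2-TZVP//B3LYP-D3(BJ)/def2-SVP in the gas phase.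

Now the two bonds that break. The path carries the bond to the ring oxygen from O5-C9 at 1.39 Å at the reactant end of the path to O5-C9 at 2.07 Å at the transition state. The forecast of 1.80 Å for O5-C9 was 0.27 Å too short. Then the bond between the two carbonyl carbons. Its path runs from C9-C10 at 1.56 Å at the reactant end of the path to C9-C10 at 2.08 Å at the transition state. The forecast of 2.05 Å for C9-C10 was 0.03 Å too short, which counts as a hit.

Next I want the look of the saddle point. By bond order is meant the Wiberg bond order in the IAO basis, by charge the IAO charge, at B3LYP-D3(BJ)/def2-SVP. The motion across it comes with a single imaginary frequency of 258i cm-1. O5-C9 makes up 35% of the stretching of the two breaking bonds in the imaginary mode, and C9-C10 makes up 65% of the stretching of the two breaking bonds in the imaginary mode. In the chain that stays I note O5-C7 with a bond order of 1.55 at the transition state, C10-C3 with a bond order of 1.45 and O6-C10 with a bond order of 1.95. Beside them stands C3-C7 with a bond order of 1.20. The departing pair of atoms has C9-O8 with a bond order of 2.39. The two breaking bonds show O5-C9 with a bond order of 0.25 and C9-C10 with a bond order of 0.35. Along the path the bonds change in one stage, and along the path O5-C9 changes before C9-C10. At the transition state, O5-C9 is further along than C9-C10. O5-C9 stands at 76% of its change in bond order at the transition state, and C9-C10 stands at 60% of its change in bond order. The forecaster's expectation that C9-C10 would be the more stretched bond does not hold: O5-C9 has lengthened more and is further broken. On average the two breaking bonds stand at 68% of their change in bond order. The blind forecast that the transition state would be central does not hold: this is a late transition state.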